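Look at the board: `C[O:8][C@:12](C)(N)[CH2:3][CH2:7]C>>C[O:8][CH2:3][C@:12](C)(N)[CH2:7]C` is the first reaction and `O=C1NC[CH2:6][CH2:1][NH:4]1>>O=C(NC[CH3:6])[NH+:4]=[CH-:1]` is the second reaction. They share no molecule, and you can read both off the drawings atom by atom.

Take the first reaction and see what goes in. The reactant `C[O:8][C@:12](C)(N)[CH2:3][CH2:7]C` is an open chain built around one carbon, C12, a stereocentre with four different groups. C12 bears a methyl group, an amino group, a methoxy group through O8, and a propyl chain that begins at C3 and runs on through C7 to a terminal methyl group. The drawing has only single bonds, and every atom in it is neutral. What changes? Four bonds, and you can name them one by one. C12-O8 breaks, and the oxygen finds a new partner where C3-O8 forms. C3-C7 breaks, and C7 finds its new partner where C12-C7 forms. C3 remains a neighbour of C12 on both sides of the arrow. The four reacting atoms, C12, O8, C3 and C7, form a ring of four atoms at the saddle point. Now read the product `C[O:8][CH2:3][C@:12](C)(N)[CH2:7]C`. C3 stands between O8 and C12, and what was a methoxy group on the stereocentre has become a methoxymethyl group. C7 with its methyl group is an ethyl group on C12. The methyl group and the amino group on C12 are untouched. In effect O8 and C7 have traded places across the pair C12 and C3. Every hydrogen stays on the atom that held it; count them off the drawing and you find fifteen bonds to hydrogen.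

The level is ωB97M-V/def2-TZVP on geometries from B3LYP-D3(BJ)/def2-SVP in the gas phase throughout; each barrier is counted from the minimum at the reactant end of the path. Temperature 298.15 K; zero-point and thermal terms from a frequency calculation at B3LYP-D3(BJ)/def2-SVP. The first reaction's barrier in kcal/mol: electronic energy 93.0; with zero-point energy 88.0; enthalpy 89.0; free energy (harmonic, 1 atm) 86.5; free energy (low modes after Grimme, 1 M) 86.8.

Now the second reaction. The reactant `O=C1NC[CH2:6][CH2:1][NH:4]1` is a cyclic urea: a ring of six atoms made of the carbonyl carbon, its two nitrogen neighbours and a chain of three methylene groups that joins the nitrogens. N4 is one of the two nitrogens, C1 is the methylene carbon next to it, C6 is the middle methylene carbon, and H1 is one of the two hydrogens on C1. You count eight bonds to hydrogen, six on carbon and two on nitrogen. Which bonds change here? C1-C6 breaks, and with it the ring opens. C1-H1 breaks and C6-H1 forms: the hydrogen passes from one carbon to its neighbour. C1, C6 and H1 form a ring of three atoms at the saddle point, and N4 stands outside it. N4-C1 rises to a double bond. The product `O=C(NC[CH3:6])[NH+:4]=[CH-:1]` is an open chain. C6, with H1 added, is now the methyl end of an ethyl group on the other nitrogen of the urea. C1 keeps a single hydrogen, is bonded to N4 alone, and is drawn with a negative formal charge, while N4 is drawn with a positive one.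

The second reaction's barrier in kcal/mol: electronic energy 88.6; with zero-point energy 84.4; enthalpy 84.4; free energy (harmonic, 1 atm) 84.5; free energy (low modes after Grimme, 1 M) 84.5. From 1 atm to 1 M neither free-energy barrier moves: in each reaction one species becomes one saddle point. Apart from the standard state, the last step moves the first reaction's barrier by +0.3 and the second's by 0.0 kcal/mol: the low modes' treatment after Grimme.

Set the two drawings next to each other: in the second reaction a hydrogen is among the atoms whose bonds form or break, in the first reaction none is; both start from one molecule and end as one. You can read other likenesses and contrasts off the board. Both molecules hold carbon, nitrogen and oxygen, and in both a carbon-carbon bond breaks. The first reaction starts from an open chain and ends as an open chain with its groups rearranged; the second reaction starts from a ring and ends as a chain. The first reaction leaves a product of single bonds and neutral atoms; the second reaction keeps its carbonyl group and adds a carbon-nitrogen double bond with a pair of opposite formal charges. In the first reaction two heavy atoms change partners around a ring of four; in the second reaction a hydrogen moves between neighbouring carbons around a ring of three.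

For the exchange of O8 and C7, among the 2,894 reactions from one molecule with no hydrogen among the atoms whose bonds form or break, whose changing bonds close a ring of four, the zero-point step has a median of -1.9 and its first and last tenth at -3.3 and -0.8 kcal/mol: the first reaction's, -5.0 kcal/mol, lies below the first. Turning to the passage of H1 from C1 to C6, among the 830 reactions from one molecule, where a hydrogen goes from carbon to carbon, the zero-point step has a median of -3.7 and its first and last tenth at -5.2 and -2.7 kcal/mol: the second reaction's, -4.2 kcal/mol, lies between these two tenths. Side by side, zero-point energy shifts the first reaction's barrier by -5.0 and the second reaction's by -4.2 kcal/mol; 0.8 kcal/mol lies between the two steps, and the lower one is the first reaction's. Recall your count of the bonds to hydrogen in each reactant: above 2,500 cm-1 the first reaction has fifteen modes in the reactant and fifteen at the saddle point, the second eight and seven; in both the first count equals the number of bonds to hydrogen atoms. In the second reaction C1-H1 breaks and C6-H1 forms. Split along the same line, the modes above 2,500 cm-1 move the first reaction's barrier by -0.3 and the second's by -4.3 kcal/mol: the second reaction's part is the lower by 4.0 kcal/mol; all other modes together move the first's by -4.7 and the second's by +0.1 kcal/mol. Held against other pairs of one reaction with a moving hydrogen and one with heavy atoms only, the zero-point step is not the lower where a hydrogen is among the atoms whose bonds form or break: against the run of pairs of this kind, of which 79 in 100 show it. Finally, for the methoxy exchange and the ring opening, the first reaction's barrier is the higher in both: by 4.4 kcal/mol in electronic energy and by 2.3 kcal/mol in free energy (low modes after Grimme, 1 M), a gap narrower by 2.1 kcal/mol.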